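The forecaster saw the two drawn molecules, the bonds that change, and the level and medium asked for; it saw no computed number. The reaction is `C[CH:4]=[CH2:3].C[CH2:2][CH2:1]N>>C/[CH:2]=[CH:1]\N.C[CH2:4][CH3:3]`. As drawn, partner A is `C[CH2:2][CH2:1]N`, which bears C1, C2, H1 and H2, and partner B is `[CH2:3]=[CH:4]C`, which bears C3 and C4. Two hydrogens leave neighbouring saturated carbons of partner A and add to the two alkene carbons of partner B. H1-C1 breaks and H2-C2 breaks, while C4-H1 forms and C3-H2 forms. C1 bears the amino group, and C4 bears the methyl group of partner B. On the product side stand `C/[CH:2]=[CH:1]\N` and `C[CH2:4][CH3:3]`. At the transition state the reacting atoms C1, C2, H2, C3, C4 and H1 form a ring of six atoms.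

From these structures the forecaster pictured both hydrogens moving within that ring with no intermediate on the way. The forecaster reasoned that such a transfer should be costly, because two strong bonds from carbon to hydrogen would have to be largely given up while the pi bond would be only partly turned into sigma bonds. The forecaster argued that the amino group should ease the cost, since the nitrogen lone pair could feed electron density toward C1 as H1 departs. It reasoned that this help could not remove the basic price of the transfer, and the barrier was guessed on those grounds. The forecaster thought that the overall energy change should be close to zero, since one double bond would replace another and one saturated molecule another, so that the transition state should lie about midway. The forecaster expected the amino group to make the two breaking bonds unequal, with H1-C1 stretched further than H2-C2.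

The geometry comes first. In partner A the optimised structures have H1-C1 measuring 1.11 Å at the reactant end of the path and H2-C2 measuring 1.11 Å. The bond next to nitrogen appears at the saddle point with H1-C1 measuring 1.44 Å at the transition state. On this distance, the forecast of 1.42 Å for H1-C1 was 0.02 Å too short, which counts as a hit. Its neighbour in the ring is found with H2-C2 measuring 1.29 Å. The forecast of 1.36 Å for H2-C2 was 0.07 Å too long, which counts as a hit. The two new bonds to partner B show C4-H1 measuring 1.31 Å and C3-H2 measuring 1.50 Å.

How far the bonds have come is a matter of bond orders; by bond order is meant the Wiberg bond order in the IAO basis, by charge the IAO charge, at B3LYP-D3(BJ)/def2-SVP. In that count, H1-C1 stands at 56% of its change in bond order at the transition state, and H2-C2 stands at 40% of its change in bond order. On the forming side, C4-H1 stands at 56% of its change in bond order, and C3-H2 stands at 39% of its change in bond order. Over the ring, the four forming and breaking bonds have made 48% of their change in bond order on average. Regarding the position of the saddle point, the blind forecast that the transition state would be central holds: this is a central transition state.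

The energies remain, and their convention is this: unless something else is named, an energy here is an electronic energy at ωB97M-V/def2-TZVP on geometries from B3LYP-D3(BJ)/def2-SVP in the gas phase, and a barrier is counted from the separated molecules. The two sides of the reaction are separated by a reaction energy of -6.5 kcal/mol in electronic energy between the separate, relaxed molecules of the two sides at ωB97M-V/def2-TZVP//B3LYP-D3(BJ)/def2-SVP in the gas phase. At this level, the reaction runs further downhill than the forecaster's guess of an energy change close to zero. On the level of the geometries, the 48.2 kcal/mol of electronic energy to distort partner A, the 16.7 kcal/mol of electronic energy to distort partner B and the electronic interaction energy of -23.8 kcal/mol between them add up to the barrier of 41.1 kcal/mol in electronic energy above the separated molecules at B3LYP-D3(BJ)/def2-SVP in the gas phase. The calculation then yields a barrier of 51.0 kcal/mol in electronic energy above the separated molecules at ωB97M-V/def2-TZVP//B3LYP-D3(BJ)/def2-SVP in the gas phase. For this height, the blind forecast of 40.0 kcal/mol for the barrier in electronic energy above the separated molecules at ωB97M-V/def2-TZVP//B3LYP-D3(BJ)/def2-SVP in the gas phase was 11.0 kcal/mol too low.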